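`CC(C)/[CH:1]=[S+:6]/[O-:7].c1csc([CH:4]=[CH2:5])n1`

Student: How do C1 and O7 come to be bonded to the two alkene carbons, and what does the path look like on the way there?

Tutor: Start with the ring, which holds five atoms, C1, S6, O7, C5 and C4; you can find each of them in the step as drawn: `CC(C)/[CH:1]=[S+:6]/[O-:7].c1csc([CH:4]=[CH2:5])n1>>CC(C)[C@@H:1]1[S:6][O:7][CH2:5][C@@H:4]1c1nccs1`. In the transition state these five reacting atoms form that ring, and its shape is endo. The step drawn here, read from left to right, is a 1,3-dipolar cycloaddition of a sulfine (a thiocarbonyl oxide) to an alkene.

Let us read the drawing slowly. On the left, C1 carries a hydrogen and the isopropyl group and is double-bonded to S6. S6 carries a formal plus charge and is joined to O7, which carries a formal minus charge. In the second partner, C4 is double-bonded to C5; C4 bears a hydrogen and the thiazole ring, and C5 is a methylene end. On the right, both formal charges are gone and a ring of five atoms stands closed, with the isopropyl group on C1 and the thiazole ring on C4. Going round it from C1 you meet S6, O7, C5 and C4. Two bonds form, C1-C4 and O7-C5. C1-S6 drops to a single bond. C4-C5 drops to a single bond. S6-O7 is drawn as a single bond on both sides.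

Now we can follow the path. Unless something else is named, an energy here is an electronic energy at B3LYP-D3(BJ)/def2-SVP in the gas phase, and a barrier is counted from the complex of the two partners. By bond order is meant the Wiberg bond order in the IAO basis, by charge the IAO charge.

Look at the atom pairs C1-C4 and O7-C5. 3% into the stretch of the path in which the bonds change, the electronic energy at B3LYP-D3(BJ)/def2-SVP in the gas phase stands at 4.0 kcal/mol above the complex of the two partners; C1-C4 is 2.77 Å long (bond order 0.05), O7-C5 is 2.48 Å long (0.09).

How high is the barrier that C1, C4, O7 and C5 have to pass? The calculation finds a barrier in electronic energy above the complex of the two partners at B3LYP-D3(BJ)/def2-SVP in the gas phase that comes to 13.2 kcal/mol. Beside it stands a barrier in electronic energy above the complex of the two partners at ωB97M-V/def2-TZVP//B3LYP-D3(BJ)/def2-SVP in the gas phase that comes to 21.9 kcal/mol.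

Where, for the atoms C1, C4, O7 and C5, does the transition state lie? The transition state lies at 48% of the stretch of the path in which the bonds change. Judged by how far the bond changes have come, the transition state is early.

How many stages does the path to C1-C4 and O7-C5 have? The path has a single stage.

Do C1-C4 and O7-C5 change together or one after the other? C1-C4 reaches half of its change at 62% of the stretch of the path in which the bonds change, and O7-C5 reaches half of its change at 51% of that stretch.

Turn once more to the atom pairs C1-C4 and O7-C5. 97% into the stretch of the path in which the bonds change, the electronic energy at B3LYP-D3(BJ)/def2-SVP in the gas phase stands at 17.7 kcal/mol below the complex of the two partners; C1-C4 is 1.78 Å long (bond order 0.86), O7-C5 is 1.45 Å long (0.95). At 97% of that stretch the path is not yet at its end: the energy there lies 11.2 kcal/mol above the minimum at the product end of the path. For the whole step, the calculation gives a reaction energy in electronic energy between the minima at the two ends of the path at B3LYP-D3(BJ)/def2-SVP in the gas phase that comes to -28.9 kcal/mol. Oxidised sulfur needs a larger basis than def2-SVP. B3LYP-D3(BJ)/def2-SVP puts this step's reaction energy too low: on the same geometries ωB97M-V/def2-TZVP gives -24.7 kcal/mol.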